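The forecaster thought of the carbonyl carbon at once on seeing this drawing: `C[C@@H:6]1[CH:2]=[C:5](Br)[CH2:8][C:4]1=[O:3]>>C/[CH:6]=[CH:2]\[C:5](Br)=[CH2:8].[C-:4]#[O+:3]`. The step drawn here, read from left to right, is a cheletropic loss of carbon monoxide from a cyclic ketone to a diene.

I read the ring before anything else. It has five atoms: C4, C6, C2, C5 and C8. O3 is double-bonded to C4. C6 carries the methyl group and one hydrogen. C2 carries one hydrogen. C5 carries the bromine. C2 and C5 share the ring's double bond. C8 is a methylene group between C5 and C4.

Now I fix what must change. Two bonds break: C6-C4 and C8-C4. C6-C2 rises to a double bond. C5-C8 rises to a double bond. C2-C5 drops to a single bond. C4 leaves with O3 as carbon monoxide, and C4-O3 rises to a triple bond. The four remaining ring carbons stay in one open chain: C6, C2, C5, C8. That chain is the diene. The methyl group stays on C6 and the bromine stays on C5. That is my list of changes, and I commit to it.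

Next I walk through the forecaster's reasoning, one step at a time. The forecaster judged the ring to be relaxed. It reasoned that two ordinary single bonds between carbons must go, so the barrier should be set by what those two bonds cost. The bromine on C5 should spread the developing allylic system and should trim the barrier only slightly. The forecaster reasoned that the methyl group on C6 would weaken C6-C4 slightly. It expected C6-C4 to stretch further than C8-C4. It reasoned that both bonds would have to stretch considerably before the diene conjugation paid back. The forecaster concluded that the transition state should lie in the central region.

I turn to the calculation now, and I settle the height of the climb before any geometry. What follows is electronic energy at PBE0-D3(BJ)/def2-SVP on geometries from B3LYP-D3(BJ)/def2-SVP in the gas phase wherever nothing else is named, with each barrier counted from the reactant at its lowest located minimum. I want several levels side by side. The barrier in electronic energy above the reactant at its lowest located minimum in the gas phase, always with the saddle point and the minima on both sides as optimised at B3LYP-D3(BJ)/def2-SVP, comes to 56.1 kcal/mol at B3LYP-D3(BJ)/def2-SVP, 54.3 kcal/mol at B3LYP-D3(BJ)/6-31G(d), 60.0 kcal/mol at PBE0-D3(BJ)/def2-TZVP, 65.1 kcal/mol at ωB97X-D/def2-SVP and 63.5 kcal/mol at PBE0-D3(BJ)/def2-SVP. The blind forecast of 48.0 kcal/mol for the barrier in electronic energy above the reactant at its lowest located minimum at PBE0-D3(BJ)/def2-SVP//B3LYP-D3(BJ)/def2-SVP in the gas phase was 15.5 kcal/mol too low.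

I also want the whole step in one number. The calculation assigns it a 40.6 kcal/mol reaction energy in electronic energy between the separate, relaxed molecules of the two sides at PBE0-D3(BJ)/def2-SVP//B3LYP-D3(BJ)/def2-SVP in the gas phase.

Enough on energy. Now I measure, starting at the carbon with the methyl group. The optimised structures have C6-C4 measuring 1.54 Å at the reactant end of the path, then C6-C4 measuring 2.11 Å at the transition state. The forecast of 2.25 Å for C6-C4 was 0.14 Å too long, which counts as a hit.

I move to the methylene side of the ring. Here the computed geometry has C8-C4 measuring 1.54 Å at the reactant end of the path, then C8-C4 measuring 2.19 Å at the transition state. The forecast of 2.10 Å for C8-C4 was 0.09 Å too short, which counts as a hit. C6-C4 at the transition state, 2.11 Å, is shorter than C8-C4, 2.19 Å. The forecast that C6-C4 would stretch further than C8-C4 does not hold.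

How far have the bonds come? The charges are IAO charges and the bond orders are of Wiberg's kind, in the IAO basis, at B3LYP-D3(BJ)/def2-SVP. The breaking pair shows a C6-C4 bond order of 0.40 at the transition state and a C8-C4 bond order of 0.37. The ring bonds that change their order show a C6-C2 bond order of 1.37, a C5-C8 bond order of 1.42 and a C2-C5 bond order of 1.42. The departing carbonyl has a C4-O3 bond order of 2.27.

I check the charges atom by atom, each beside its starting value. At the carbonyl carbon I compare 0.39 e on C4 at the reactant end of the path with 0.20 e on C4 at the transition state. At the methyl-bearing carbon I compare -0.15 e on C6 at the reactant end of the path with -0.09 e on C6 at the transition state. At the methylene carbon I compare -0.31 e on C8 at the reactant end of the path with -0.29 e on C8 at the transition state.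

Now I put the bond orders on a scale. C6-C4 stands at 58% of its change in bond order, and C8-C4 stands at 61% of its change in bond order. On average the two breaking bonds stand at 60% of their change in bond order. At the transition state, C8-C4 and C6-C4 are about equally far along. The path runs in one stage. The blind forecast that the transition state would be central holds: this is a central transition state. On the same geometries the more reliable ωB97M-V/def2-TZVP gives this step a reaction energy of +25.5 kcal/mol. ωB97M-V/def2-TZVP also gives this step a barrier of 59.2 kcal/mol, though there it is not clearly the better level.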